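Exam question: follow the step below along its path from the two reactants to the vinyl sulfoxide, and say where its transition state lies, how high its barrier stands and where the energy ends up.

Answer: the step as drawn is `[CH:4]#[CH:3].CC(C)[S:9][OH:8]>>CC(C)[S@@:9]([CH:3]=[CH2:4])=[O:8]`.

On the left stand two molecules. In one, C3 and C4 are joined by a triple bond, and each of these two carbons carries one hydrogen and no other group. In the other, S9 carries an isopropyl group and O8, and O8 carries H8. The carbon of the isopropyl group joined to S9 bears two methyl groups and a hydrogen, and the isopropyl group takes part in none of the changing bonds as drawn.

On the right stands one molecule. S9 still bears the isopropyl group and O8, and it now bears C3 as well. S9 and O8 are drawn with a double bond, and so are C3 and C4. C4 is now a methylene end that carries the former H8.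

As drawn, from left to right, this step is a syn addition of a sulfenic acid to an alkyne over five centres, giving the vinyl sulfoxide.

Reading the two sides against each other, two bonds form and one breaks. C3-S9 forms, and C4-H8 forms. O8-H8 breaks. H8 thus moves from O8 to C4, and S9 goes to the other carbon of the triple bond, C3.

Two conventions hold from here on. For the energies, unless the sentence names something else, read every energy as electronic energy at B3LYP-D3(BJ)/def2-SVP in the gas phase and every barrier as measured from the complex of the two partners. For the bonds, bond orders are Wiberg bond orders in the IAO basis.

The atoms to look at along the path are H8, with its links to O8 and C4, and S9, with its link to C3: 24% into the stretch of the path in which the bonds change, the electronic energy at B3LYP-D3(BJ)/def2-SVP in the gas phase stands at 9.1 kcal/mol above the complex of the two partners; C4-H8 is 1.80 Å long (bond order 0.10), C3-S9 is 2.59 Å long (0.16), O8-H8 is 1.00 Å long (0.76).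

Where does the transition state lie? The transition state is reached at 51% of the stretch of the path in which the bonds change.

How high does it stand? The climb to it comes out as a barrier that comes to 14.1 kcal/mol in electronic energy above the complex of the two partners at B3LYP-D3(BJ)/def2-SVP in the gas phase. Beside it stands a barrier that comes to 17.9 kcal/mol in electronic energy above the complex of the two partners at ωB97M-V/def2-TZVP//B3LYP-D3(BJ)/def2-SVP in the gas phase.

How long are C4-H8, C3-S9 and O8-H8 at the transition state, and what are their bond orders? 51% into the stretch of the path in which the bonds change, the electronic energy at B3LYP-D3(BJ)/def2-SVP in the gas phase stands at 14.1 kcal/mol above the complex of the two partners; C4-H8 is 1.50 Å long (bond order 0.32), C3-S9 is 2.35 Å long (0.41), O8-H8 is 1.13 Å long (0.55). Around H8, at the transition state, O8-H8 and C4-H8 are about equally far along.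

Is this transition state early or late? Early or late is judged here by the bond orders: on average the three forming and breaking bonds have come 38% of their way at the transition state (early under 40%, late over 60%), which makes it early; the place on the way, in per cent of the stretch, is a second measure.

Along the path the bonds change in one stage.

Now take the same three bonds again, C4-H8, C3-S9 and O8-H8: 100% into the stretch of the path in which the bonds change, the electronic energy at B3LYP-D3(BJ)/def2-SVP in the gas phase stands at 15.9 kcal/mol below the complex of the two partners; C4-H8 is 1.10 Å long (bond order 0.89), C3-S9 is 1.96 Å long (0.81), O8-H8 is 1.98 Å long (0.04).

From the point at 100% of that stretch the energy has 5.6 kcal/mol yet to fall to the minimum at the product end of the path. The calculation gives the step a reaction energy of -21.5 kcal/mol in electronic energy between the minima at the two ends of the path at B3LYP-D3(BJ)/def2-SVP in the gas phase.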